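The forecaster saw the structures, the bonds that change, the level and the medium. It saw no number of the calculation. I start where it started, with the reaction as drawn: `[CH3:6][OH:8].COC[C:7](C)=[O:9]>>[CH2:6]=[O:8].COC[C@H:7](C)[OH:9]`. The step drawn here, read from left to right, is an uncatalysed transfer of two hydrogens from an alcohol to a carbonyl group. Partner A is `[CH3:6][OH:8]`, which bears H8, H6, C6 and O8, and partner B is `COC[C:7](C)=[O:9]`, which bears C7 and O9.

I read the drawing atom by atom. C6 carries O8 and H6, and H8 sits on O8. C7 carries O9 as a carbonyl oxygen, along with a methyl group and a methoxymethyl group. H6 must go from C6 to C7. H8 must go from O8 to O9. Two bonds break: H6-C6 and O8-H8. Two bonds form: H6-C7 and H8-O9. C6-O8 gains double-bond character. C7-O9 drops to a single bond. The two products are `C=O` and `COC[C@H](C)O`. That is what the drawing gives. Now I follow the reasoning that the forecaster built on it.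

The forecaster reasoned that both hydrogens would move in the same event. It expected a costly transfer, since no acid or metal would polarise the carbonyl group. It reasoned that C6 would be only weakly activated by its single hydroxyl oxygen. The forecaster thought that the bonds would have to be partly formed all at once. The forecaster judged that cost and committed to a figure for the barrier. The forecaster reasoned that the two sides would lie close in energy, since the cost on partner A should be paid back on partner B. It concluded that the transition state should sit midway between them. The forecaster pictured H8 close to symmetric between O8 and O9. The forecaster pictured H6-C6 stretched. It guessed a length for that bond and one for H8-O9.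

I leave the forecast there and turn to the saddle point. The optimised structure has a single imaginary frequency of 1421i cm-1. Which bonds move in that mode? On the oxygen side, of the stretching of the four forming and breaking bonds in the imaginary mode, O8-H8 makes up 32%, and of the stretching of the four forming and breaking bonds in the imaginary mode, H8-O9 makes up 28%. On the carbon side, of the stretching of the four forming and breaking bonds in the imaginary mode, H6-C7 makes up 21%, and of the stretching of the four forming and breaking bonds in the imaginary mode, H6-C6 makes up 19%.

Now the lengths, and I take the oxygen pair. The path opens with O8-H8 measuring 0.98 Å at the reactant end of the path. It closes with H8-O9 measuring 0.97 Å at the product end of the path. Between those two ends lies the saddle point, with O8-H8 measuring 1.23 Å at the transition state and H8-O9 measuring 1.15 Å. The forecast of 1.20 Å for H8-O9 is 0.05 Å longer than the calculated value and counts as a hit.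

The carbon pair comes next. Here the path opens with H6-C6 measuring 1.11 Å at the reactant end of the path and closes with H6-C7 measuring 1.11 Å at the product end of the path. The saddle point holds H6-C7 measuring 1.35 Å at the transition state and H6-C6 measuring 1.33 Å. The forecast of 1.35 Å for H6-C6 is 0.02 Å longer than the calculated value and counts as a hit.

How far have the bonds come? I need a yardstick for that. Bond orders are Wiberg bond orders in the IAO basis, at B3LYP-D3(BJ)/def2-SVP. I go through the bonds in pairs. The bond order of H6-C6 at the transition state, 0.48, is larger than that of O8-H8, 0.39. For the two new bonds, the bond order of H6-C7 at the transition state, 0.44, and that of H8-O9, 0.48, are about the same. The two carbon-oxygen bonds carry a bond order of 1.35 for C6-O8 at the transition state and a bond order of 1.27 for C7-O9.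

Does the path split into parts? Along the path the bonds change in one stage, and along the path H8-O9 and H6-C7 change together.

I take each hydrogen in turn. For H6, H6-C6 has covered 50% of the way to its product bond order at the transition state, and H6-C7 has covered 48% of the way to its product bond order. At the transition state, H6-C6 and H6-C7 are about equally far along. For H8, O8-H8 has covered 53% of the way to its product bond order at the transition state, and H8-O9 has covered 54% of the way to its product bond order. At the transition state, H8-O9 and O8-H8 are about equally far along. On average the four forming and breaking bonds stand at 51% of their change in bond order at the transition state. The blind forecast that the transition state would be central holds: the transition state is central.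

What remains is the height of the climb. Energies enter here. What follows is electronic energy at ωB97M-V/def2-TZVP on geometries from B3LYP-D3(BJ)/def2-SVP in the gas phase wherever nothing else is named, with each barrier counted from the separated molecules. I split the saddle point into its two partners. The electronic distortion energy of partner A at B3LYP-D3(BJ)/def2-SVP in the gas phase, 52.1 kcal/mol, is larger than that of partner B, 17.0 kcal/mol. Setting the two distorted partners back in place, I get an electronic interaction energy of -47.0 kcal/mol between the two distorted partners at the transition state at B3LYP-D3(BJ)/def2-SVP in the gas phase. The frontier orbitals come next. The gap from the HOMO of partner A to the LUMO of partner B at B3LYP-D3(BJ)/def2-SVP, 6.8 eV, is smaller than the gap from the HOMO of partner B to the LUMO of partner A at B3LYP-D3(BJ)/def2-SVP, 8.3 eV. Now the barrier itself. The barrier in electronic energy above the separated molecules in the gas phase, always with the saddle point and the minima on both sides as optimised at B3LYP-D3(BJ)/def2-SVP, comes to 22.2 kcal/mol at B3LYP-D3(BJ)/def2-SVP, 27.6 kcal/mol at B3LYP-D3(BJ)/def2-TZVP, 28.9 kcal/mol at M06-2X/6-31G(d), 30.0 kcal/mol at M06-2X/def2-TZVP and 31.4 kcal/mol at ωB97M-V/def2-TZVP. The blind forecast of 40.0 kcal/mol for the barrier in electronic energy above the separated molecules at ωB97M-V/def2-TZVP//B3LYP-D3(BJ)/def2-SVP in the gas phase lies 8.6 kcal/mol over the calculated value.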